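What has to be made and broken when `FC(F)(F)[C:6](/[CH:8]=[CH:9]\[CH:4]=[CH2:1])=[CH2:7]>>FC(F)(F)[C:6]1=[CH:8][CH:9]=[CH:4][CH2:1][CH2:7]1` is read from left to right?

Start with the bonds. One new bond has to be made, C1-C7, and none has to be broken: every pair of atoms joined on the left stays joined on the right. The step drawn here, read from left to right, is a 6 pi electrocyclic ring closure.

Now take the molecule on the left, walking along its chain. It is an open chain of six carbons, in the order C1, C4, C9, C8, C6, C7, with three double bonds separated by two single bonds. C1-C4, C9-C8 and C6-C7 are the double bonds; C4-C9 and C8-C6 are the single bonds. The two ends of the chain, C1 and C7, are methylene ends with two hydrogens each. C4, C9 and C8 carry one hydrogen each. C6 carries no hydrogen; it bears the trifluoromethyl group, the only substituent on the chain, and it is bonded directly to C7, one of the two atoms that have to be joined. At the central double bond, C9-C8, the drawing places C4 and C6 cis to each other.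

Next, the changes along the chain. C1-C7 forms. C1-C4 drops to a single bond, and C4-C9 rises to a double bond. C9-C8 drops to a single bond, and C8-C6 rises to a double bond. C6-C7 drops to a single bond. No hydrogen changes its carbon.

What is new on the right is a six-membered ring, closed by C1-C7, in which C1 and C7 are now methylene groups joined to each other, and the trifluoromethyl group stands on a carbon of a ring double bond, C6.

Counted from the reactant at its lowest located minimum; in this class one molecule passes through the saddle point; all at B3LYP-D3(BJ)/def2-SVP, geometries and harmonic frequencies too, as an ideal gas at 298.15 K and 1 atm. From electronic to Gibbs free energy a barrier adds three changes: zero-point energy, thermal enthalpy, and entropy times minus the temperature. The barrier goes from 24.0 kcal/mol in electronic energy to 23.9 kcal/mol in free energy: by -0.1 kcal/mol. 173 reactions of the class are counted: their median correction is +0.8 kcal/mol, and four of five run from 0.0 kcal/mol to +1.3 kcal/mol; here it lies under that range. Adding 0.8 kcal/mol to the electronic barrier of each of these reactions gave the one in free energy to within 0.8 kcal/mol in at least four cases in five: the margin to keep. This reaction's own sum, 24.8 kcal/mol, misses the computed 23.9 kcal/mol by 0.9 kcal/mol: outside the margin.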